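Two bonds change in `CCC(=O)c1ccc[c:9]([N+:4]#[C-:7])c1>>CCC(=O)c1ccc[c:9]([C:7]#[N:4])c1`: C9-C7 forms and C9-N4 breaks. The step drawn here, read from left to right, is a rearrangement of an isocyanide to a nitrile.

In the drawn reactant, the ring carbon C9 is bonded to N4, and N4 is triple-bonded to the terminal atom C7, with a formal positive charge on N4 and a formal negative charge on C7. In the drawn product, C9 is bonded to C7, C7 is triple-bonded to N4, and neither atom carries a formal charge. The ketone group stays in place on the ring.

How high is the saddle point between these two structures, and what energy separates the two sides? The saddle point and the minima on both sides were optimised at B3LYP-D3(BJ)/def2-SVP, and every other level named below is a single point on those geometries. The level is B3LYP-D3(BJ)/def2-SVP in the gas phase and the energies are given in electronic energy, unless something else is named; a barrier is counted from the reactant at its lowest located minimum. The calculation finds a barrier in electronic energy above the reactant at its lowest located minimum at B3LYP-D3(BJ)/def2-SVP in the gas phase that comes to 42.1 kcal/mol. For the step as a whole, it yields a reaction energy of -19.2 kcal/mol in electronic energy between the separate, relaxed molecules of the two sides at B3LYP-D3(BJ)/def2-SVP in the gas phase.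

What does the dispersion term do to the barrier? At B3LYP-D3(BJ)/def2-SVP, in electronic energy, the D3(BJ) dispersion term moves the barrier, counted from the reactant at its lowest located minimum, by 0.3 kcal/mol, which counts as about the same. With the term taken away, the climb comes out as a barrier in electronic energy above the reactant at its lowest located minimum at B3LYP/def2-SVP//B3LYP-D3(BJ)/def2-SVP in the gas phase that comes to 41.9 kcal/mol. The two sides are then separated by a reaction energy of -19.4 kcal/mol in electronic energy between the separate, relaxed molecules of the two sides at B3LYP/def2-SVP//B3LYP-D3(BJ)/def2-SVP in the gas phase.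

What happens when the functional stays and the basis set changes, at B3LYP-D3(BJ)/def2-TZVP? This single point brings a barrier in electronic energy above the reactant at its lowest located minimum at B3LYP-D3(BJ)/def2-TZVP//B3LYP-D3(BJ)/def2-SVP in the gas phase that comes to 39.3 kcal/mol. Beside it stands a reaction energy of -20.9 kcal/mol in electronic energy between the separate, relaxed molecules of the two sides at B3LYP-D3(BJ)/def2-TZVP//B3LYP-D3(BJ)/def2-SVP in the gas phase. In electronic energy in the gas phase, the change from B3LYP-D3(BJ)/def2-SVP to B3LYP-D3(BJ)/def2-TZVP//B3LYP-D3(BJ)/def2-SVP lowers the barrier, counted from the reactant at its lowest located minimum, by 2.8 kcal/mol.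

What does M06-2X/6-31G(d) make of the step, with another functional and another basis set? Its single point comes to a barrier in electronic energy above the reactant at its lowest located minimum at M06-2X/6-31G(d)//B3LYP-D3(BJ)/def2-SVP in the gas phase that comes to 38.4 kcal/mol. For the two sides, the computed value is a reaction energy of -19.6 kcal/mol in electronic energy between the separate, relaxed molecules of the two sides at M06-2X/6-31G(d)//B3LYP-D3(BJ)/def2-SVP in the gas phase. In electronic energy in the gas phase, the change from B3LYP-D3(BJ)/def2-SVP to M06-2X/6-31G(d)//B3LYP-D3(BJ)/def2-SVP lowers the barrier, counted from the reactant at its lowest located minimum, by 3.7 kcal/mol.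

And ωB97X-D/def2-TZVP? The saddle point now stands at a barrier in electronic energy above the reactant at its lowest located minimum at ωB97X-D/def2-TZVP//B3LYP-D3(BJ)/def2-SVP in the gas phase that comes to 38.8 kcal/mol. The step as a whole has a reaction energy of -20.4 kcal/mol in electronic energy between the separate, relaxed molecules of the two sides at ωB97X-D/def2-TZVP//B3LYP-D3(BJ)/def2-SVP in the gas phase. In electronic energy in the gas phase, the change from B3LYP-D3(BJ)/def2-SVP to ωB97X-D/def2-TZVP//B3LYP-D3(BJ)/def2-SVP lowers the barrier, counted from the reactant at its lowest located minimum, by 3.3 kcal/mol.

What remains for ωB97M-V/def2-TZVP? The last single point delivers a barrier in electronic energy above the reactant at its lowest located minimum at ωB97M-V/def2-TZVP//B3LYP-D3(BJ)/def2-SVP in the gas phase that comes to 37.1 kcal/mol. Next to that comes a reaction energy of -19.7 kcal/mol in electronic energy between the separate, relaxed molecules of the two sides at ωB97M-V/def2-TZVP//B3LYP-D3(BJ)/def2-SVP in the gas phase. In electronic energy in the gas phase, the change from B3LYP-D3(BJ)/def2-SVP to ωB97M-V/def2-TZVP//B3LYP-D3(BJ)/def2-SVP lowers the barrier, counted from the reactant at its lowest located minimum, by 5.1 kcal/mol.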